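Exam question: trace the reaction `C[C:1](C)=[N+:7]=[N-:5].C[C:3](C)=[CH:8]C(=O)C(F)(F)F>>C[C:1]1(C)[N:7]=[N:5][C@@H:8](C(=O)C(F)(F)F)[C:3]1(C)C` from its reactant end to its product end, bond by bond.

The bonds that have to be made are C1-C3 and N5-C8. C1-N7 drops to a single bond, and C3-C8 drops to a single bond. N7-N5 is drawn as a double bond on both sides of the arrow. In `C[C:1](C)=[N+:7]=[N-:5]`, C1 carries two methyl groups and is joined to N7, which is joined to the terminal N5; N7 has a formal positive charge and N5 a formal negative charge. In `C[C:3](C)=[CH:8]C(=O)C(F)(F)F`, C3 carries two methyl groups, and C8 carries one hydrogen and a carbonyl group whose carbon bears the trifluoromethyl group. The formal charges are gone in `C[C:1]1(C)[N:7]=[N:5][C@@H:8](C(=O)C(F)(F)F)[C:3]1(C)C`, where C1, C3, C8, N5 and N7 make up a ring of five atoms; C1 and C3 each keep their two methyl groups, and C8 keeps its hydrogen and its carbonyl group. C1 and N5 belong to one reactant, C3 and C8 to the other, so each new bond joins the two molecules.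

The step drawn here, read from left to right, is a 1,3-dipolar cycloaddition of a diazo compound to an alkene.

Energies and bond orders come next, and both need a convention. Unless the sentence names something else, read every energy as electronic energy at B3LYP-D3(BJ)/def2-SVP in the gas phase and every barrier as measured from the complex of the two partners. Bond orders are Wiberg bond orders in the IAO basis and charges are IAO charges.

For the climb, the atoms to look at are the two pairs C1, C3 and N5, C8: at 26% of the stretch of the path in which the bonds change, the electronic energy at B3LYP-D3(BJ)/def2-SVP in the gas phase is 12.3 kcal/mol above the complex of the two partners, with C1-C3 at 2.36 Å (bond order 0.24), N5-C8 at 2.53 Å (0.11). Where does the transition state lie? The transition state comes at 38% of the stretch of the path in which the bonds change. How high does the path stand there? The calculation finds a 13.8 kcal/mol barrier in electronic energy above the complex of the two partners at B3LYP-D3(BJ)/def2-SVP in the gas phase. Beside it stands a 14.6 kcal/mol barrier in electronic energy above the complex of the two partners at ωB97M-V/def2-TZVP//B3LYP-D3(BJ)/def2-SVP in the gas phase.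

How far have the bond changes come at this saddle point? Judged by how far the bond changes have come at the transition state, 32% on average (under 40% early, over 60% late), the transition state is early; the per cent of the stretch says where it lies on the way, which is another measure. Which of the two new bonds, C1-C3 or N5-C8, has come further there? At the transition state, C1-C3 is further along than N5-C8. Do the two bonds change together or one after the other? Along the path N5-C8 lags behind C1-C3. How far along the stretch has each new bond made half of its change? C1-C3 has made half of its change by 42% of the stretch of the path in which the bonds change, and N5-C8 has made half of its change by 66% of that stretch. The path runs in one stage.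

On the far side of the saddle point, C1-C3 and N5-C8 are the bonds to read again: at 77% of the stretch of the path in which the bonds change, the electronic energy at B3LYP-D3(BJ)/def2-SVP in the gas phase is 1.8 kcal/mol below the complex of the two partners, with C1-C3 at 1.65 Å (bond order 0.88), N5-C8 at 2.00 Å (0.59).

The path goes on beyond the point at 77% of that stretch: the energy there is still 14.1 kcal/mol above the minimum at the product end of the path. The calculation gives a reaction energy of -15.9 kcal/mol in electronic energy between the minima at the two ends of the path at B3LYP-D3(BJ)/def2-SVP in the gas phase. B3LYP-D3(BJ)/def2-SVP puts this step's reaction energy too high: on the same geometries ωB97M-V/def2-TZVP gives -26.8 kcal/mol.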